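What the forecaster could see was the drawn reaction and the list of bonds that change; what it could not see was any number from the calculation. The reaction as drawn is `C(OCC)(=O)N[c:7]1[cH:2][cH:8]c(N(Cc2ccc(F)cc2)CC#Cc2ccccc2)cc1NC(=O)OCC.[CH3:6]>>c1ccccc1C#CCN(Cc1ccc(cc1)F)C1=CC(=[C:7](NC(OCC)=O)[C@H:2]([CH:8]1)[CH3:6])NC(=O)OCC`. As drawn, the step is an attack of a small carbon radical at a carbon of a six-membered aromatic ring.

On the left stands the substrate, a benzene ring with two ethyl carbamate groups on neighbouring carbons, one of them on C7. A third ring carbon carries a tertiary amine nitrogen, and that nitrogen bears a fluorobenzyl group and an alkyne chain capped with a phenyl ring. C2 and C8 each carry hydrogen, and C2 lies between C7 and C8. On the right, C2 carries hydrogen and the methyl carbon C6, and C8 is drawn as the radical centre. C2-C6 is the new bond. C2-C8 and C7-C2 are drawn as single bonds in the product.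

The forecaster reasoned that the ring would give up much of its stabilisation before the new bond paid it back. It expected a real barrier for that reason. The forecaster thought that the carbamate nitrogen on C7 should help the unpaired electron once the methyl group had added at C2. It judged that the methyl radical would gain no large polar advantage from the ring. The forecaster expected a weak dispersion attraction to the large substrate to lower the transition state slightly. It concluded that the barrier should lie a little below that of plain benzene. The forecaster pictured an early, reactant-like transition state, with the methyl carbon still far from C2.

Now for the calculation. Energies are gas-phase electronic energy, measured from the separate molecules. The source of the energies and coordinates is OrbMol v2 (a neural network potential).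

Take the ring around the attacked carbon. One side of it shows C2-C8 at 1.38 Å at the path's start, C2-C8 measuring 1.41 Å at the transition state and C2-C8 measuring 1.50 Å at the path's product end. The other side shows C7-C2 of length 1.39 Å at the path's start, C7-C2 measuring 1.42 Å in the transition structure and C7-C2 measuring 1.50 Å at the product end.

The step as a whole comes with a reaction energy of -14.6 kcal/mol between the isolated, relaxed molecules of both sides. For the climb, the computation yields a barrier that comes to 9.6 kcal/mol. The blind forecast of 7.5 kcal/mol for the barrier ended up 2.1 kcal/mol too low. The barrier rests on a single initial conformer.

That leaves the new bond. The optimised structures show C2-C6 measuring 1.55 Å at the product end, alongside C2-C6 measuring 2.16 Å in the transition structure. The forecast of 2.31 Å for C2-C6 proved 0.15 Å too long. The potential imitates ωB97M-V/def2-TZVPD. To match DFT on steps of this kind, the energy of the separated reactants was raised by four tenths of a kcal/mol.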